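The question is how the step `N#CC[C:1](=[CH2:9])[CH2:6][S:2][C:7]#[N:8]>>N#CC[C:1]([CH2:9][N:8]=[C:7]=[S:2])=[CH2:6]` runs: which bonds change along its path, in which sequence, and how high its barrier stands.

C6 is a methylene carbon that carries S2, and S2 carries the thiocyanate carbon C7, which is triply bonded to N8. C6 sits on C1. C1 also carries a cyanomethyl group and a double bond to the methylene end C9. C9, C1, C6, S2, C7 and N8 are linked in a chain, so the new bond N8-C9 joins the two ends of that chain. As drawn, N8-C9 forms and S2-C6 breaks. C1-C9 drops to a single bond and C7-N8 to a double bond, while C6-C1 and C7-S2 each rise to a double bond.

As drawn, from left to right, this step is a [3,3]-sigmatropic rearrangement of an allylic cyanate or thiocyanate to an isocyanate or isothiocyanate.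

The forecaster reasoned that both ends of the allyl fragment are carbon and that the thiocyanate is a soft migrating group, so the path should run in one stage with no intermediate. The forecaster judged the cyanomethyl group to do little at either end of the allyl fragment, so the barrier should be close to that of a plain allyl thiocyanate. The forecaster reasoned that the carbon-sulfur bond is long and weak and that the nitrile nitrogen would bend only gradually, so S2-C6 should stretch and largely break before N8-C9 tightens. The forecaster expected the isothiocyanate to be the more stable isomer, and it concluded that the transition state would be central.

Now to the path itself. Here the level is B3LYP-D3(BJ)/def2-SVP in the gas phase, energies are told in electronic energy and a barrier is measured from the minimum at the reactant end of the path, save where something else is named. By bond order is meant the Wiberg bond order in the IAO basis.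

Where does the transition state lie? The transition state is reached at 47% of the stretch of the path in which the bonds change. N8-C9 and S2-C6 are the bonds to look at here: 50% of the way along the stretch of the path in which the bonds change, the electronic energy at B3LYP-D3(BJ)/def2-SVP in the gas phase lies 19.3 kcal/mol above the minimum at the reactant end of the path; N8-C9 measures 2.08 Å (bond order 0.36), S2-C6 measures 2.59 Å (0.31).

How many stages does the path have? The blind forecast that the path would run in one stage holds: the path runs in one stage.

Do the two bonds change together or one after the other? S2-C6 has made half of its change by 37% of the stretch of the path in which the bonds change, and N8-C9 has made half of its change by 58% of that stretch. The blind forecast that S2-C6 would change before N8-C9 along the path holds: along the path N8-C9 lags behind S2-C6.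

How far have the bonds got at the transition state? The blind forecast that the transition state would be central holds: at the transition state the two forming and breaking bonds stand, on average, at 48% of their change in bond order; under 40% counts as early and over 60% as late, so it is central; the per cent of the stretch measures something else, the place on the way.

How high is the barrier? The climb comes out as a barrier that comes to 27.6 kcal/mol above the minimum at the reactant end of the path, in electronic energy at ωB97M-V/def2-TZVP//B3LYP-D3(BJ)/def2-SVP in the gas phase. Beside it stands a barrier that comes to 19.4 kcal/mol above the minimum at the reactant end of the path, in electronic energy at B3LYP-D3(BJ)/def2-SVP in the gas phase. The blind forecast of 27.0 kcal/mol for the barrier in electronic energy above the minimum at the reactant end of the path at B3LYP-D3(BJ)/def2-SVP in the gas phase proved 7.6 kcal/mol too high.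

Then come N8-C9 and S2-C6 at one more point: 97% of the way along the stretch of the path in which the bonds change, the electronic energy at B3LYP-D3(BJ)/def2-SVP in the gas phase lies 0.1 kcal/mol above the minimum at the reactant end of the path; N8-C9 measures 1.50 Å (bond order 0.91), S2-C6 measures 3.11 Å (0.02). From the point at 97% of that stretch the energy has 11.2 kcal/mol yet to fall to the minimum at the product end of the path. The calculation gives a -11.1 kcal/mol reaction energy between the minima at the two ends of the path, in electronic energy at B3LYP-D3(BJ)/def2-SVP in the gas phase. B3LYP-D3(BJ)/def2-SVP puts this step's reaction energy too low: on the same geometries ωB97M-V/def2-TZVP gives -3.2 kcal/mol.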